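Let us start at the reactant end, with `Cc1ccc([C@@H:6]2[CH:5]=[CH:2][CH:9]=[CH:1]2)cc1` on the board and every bond still as drawn. We have a five-membered carbon ring that carries a tolyl group. The ring carbon that holds this group is C6, and C6 also holds the hydrogen H6. On either side of C6 sit C5 and C1, and each of these is drawn with a double bond to its outer neighbour, C5 to C2 and C1 to C9. C2 and C9 are joined by a single bond, which closes the ring.

Now we draw the product beside it, `Cc1ccc([C:6]2=[CH:5][CH:2]=[CH:9][CH2:1]2)cc1`. The hydrogen H6 has moved to the neighbouring ring carbon. The bond H6-C6 breaks and the bond H6-C1 forms. The ring bonds rearrange around this: C6-C5 rises to a double bond, C5-C2 drops to a single bond, C2-C9 rises to a double bond, and C9-C1 drops to a single bond. Six bonds change in all, and the tolyl group keeps its place on C6.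

What do we want to know? How do the two bonds to H6 stand at points along the way? Where on the path does the transition state lie? How high is it?

Two conventions go up in the corner of the board. For the bonds, the bond orders are of Wiberg's kind, in the IAO basis. For the energies, what follows is electronic energy at B3LYP-D3(BJ)/def2-SVP in the gas phase wherever nothing else is named, with each barrier counted from the minimum at the reactant end of the path.

We begin our walk near the start of the stretch and look at where H6 stands between its two carbons. In the calculation, 7% into the stretch of the path in which the bonds change, the electronic energy at B3LYP-D3(BJ)/def2-SVP in the gas phase stands at 9.1 kcal/mol above the minimum at the reactant end of the path; H6-C1 is 1.89 Å long (bond order 0.04), H6-C6 is 1.13 Å long (0.82).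

Next we ask how the whole journey is shaped, and whether anything interrupts it. The computed answer is that the path has a single stage.

Then the top. On the scale of the stretch, the transition state lies at 51% of the stretch of the path in which the bonds change. Measured by the bonds themselves, judged by how far the bond changes have come, the transition state is central.

What of each bond to H6 taken alone? For the bond that is given up, H6-C6 reaches half of its change at 51% of the stretch of the path in which the bonds change. For the new bond, H6-C1 reaches half of its change at 54% of that stretch.

We move on beyond the top and look again at the same two distances, H6 to C1 and H6 to C6, and at their bond orders. On the product side, 73% into the stretch of the path in which the bonds change, the electronic energy at B3LYP-D3(BJ)/def2-SVP in the gas phase stands at 15.7 kcal/mol above the minimum at the reactant end of the path; H6-C1 is 1.18 Å long (bond order 0.71), H6-C6 is 1.54 Å long (0.17).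

That leaves the height of the top itself. Along this path the optimised saddle point shows a barrier of 23.0 kcal/mol in electronic energy above the minimum at the reactant end of the path at B3LYP-D3(BJ)/def2-SVP in the gas phase. With the energy taken again on the same geometries, we find a barrier of 24.0 kcal/mol in electronic energy above the minimum at the reactant end of the path at ωB97M-V/def2-TZVP//B3LYP-D3(BJ)/def2-SVP in the gas phase.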